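The methoxycarbonyloxy member is `COC(=O)OC(C)(C)[C:7]#[CH:4].C1CO[BH:3]O1>>COC(=O)OC(C)(C)[C:7](=[CH2:4])[B:3]1OCCO1`, and the trifluoromethyl member is `CC(C)(C(F)(F)F)[C:7]#[CH:4].C1CO[BH:3]O1>>CC(C)(C(F)(F)F)[C:7](=[CH2:4])[B:3]1OCCO1`. The two reactions shown share their class: either one, taken from left to right as drawn, is a hydroboration of an alkyne by a free monomeric borane, boron and hydrogen adding to one side over four centres.

The two structures differ in a single group: a methoxycarbonyloxy group in the methoxycarbonyloxy member stands where a trifluoromethyl group stands in the trifluoromethyl member. The left-hand side of each reaction holds two molecules, a terminal alkyne and a borane. The borane is a five-membered ring of one boron, two oxygen and two carbon atoms. Its boron atom is B3, and it bears H3. In the alkyne, C4 is the terminal carbon and C7 is the inner one, and a carbon with two methyl groups and the changed group is attached to C7. The right-hand side of each reaction holds one molecule, an alkene with a methylene end at C4 and the intact boron ring on C7. It has two bonds that the left-hand side lacks: C7-B3 forms, and C4-H3 forms. B3-H3 breaks. C7-C4, a triple bond on the left-hand side, is a double bond on the right-hand side. The changed group sits on neither C4 nor C7, and it sits further off than the atoms next to them: on both sides, the carbon with the two methyl groups stands between the group and C7.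

Structures are not part of the comparison: reactants and products are the gas-phase ones in both media; the reaction energies compared are electronic ones, from the single level B3LYP-D3(BJ)/def2-SVP; right-hand side less left-hand side, taken between the separate, relaxed molecules of the two sides: that is either member's reaction energy; two reaction energies within 1.0 kcal/mol of each other are too close to call; otherwise the more negative one is named as the lower. The methoxycarbonyloxy member has a reaction energy of -55.2 kcal/mol in the gas phase, the trifluoromethyl member one of -52.3 kcal/mol; the methoxycarbonyloxy member's reaction energy is the lower of the two, by 2.9 kcal/mol. In a conductor-like polarizable continuum model of toluene the methoxycarbonyloxy member shows a reaction energy of -54.1 kcal/mol, the trifluoromethyl member one of -50.7 kcal/mol, so that the methoxycarbonyloxy member lies 3.4 kcal/mol lower. Subtracting the methoxycarbonyloxy member's reaction energy from the trifluoromethyl member's gives the energy of a formal exchange: the trifluoromethyl member's reaction forwards, the methoxycarbonyloxy member's backwards. Between the gas phase and the conductor-like model of toluene the shifts in reaction energy are +1.1 kcal/mol for the methoxycarbonyloxy member, +1.6 kcal/mol for the trifluoromethyl member; that takes the difference from +2.9 kcal/mol to +3.4 kcal/mol: a change of 0.5 kcal/mol. Within the class (90 counted pairs from 68 reactions), by size, reaction energies shift by 1.1 kcal/mol in the median and differences change by 0.2 kcal/mol; eight in ten differences change by no more than 0.3 kcal/mol; for the 57 pairs that can be ranked in the gas phase, the ranking in the conductor-like model of toluene is the same in 56, reversed in none and too close to call in 1; this pair was itself counted for the class. For one more pair from the class, take the difference in the conductor-like model of toluene to be its value in the gas phase: within 0.3 kcal/mol of that value eight times out of ten; in 56 of the 57 ranked pairs the lower member stays the same; one reaction energy alone shifts by 1.1 kcal/mol in the median, at least double the 0.2 kcal/mol of a difference; the 0.3 kcal/mol reflects how the differences scatter, not how accurate the continuum model is. In this pair the difference changes by 0.5 kcal/mol, outside the rule's 0.3 kcal/mol; the ranking is the same both times: the methoxycarbonyloxy member lies lower in the gas phase and in the conductor-like model of toluene.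

How often such an estimate holds was counted on some computed cases of the class; for further cases it may hold less often.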